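Bonds first: what has to be made and broken in `Cc1ccc([C@@:1]2(C)[CH2:8][CH:3]=[N:5]2)cc1>>Cc1ccc(/[C:1](C)=[N:5]\[CH:3]=[CH2:8])cc1`? C8-C1 breaks, and it is the one bond lost outright. C8-C3 rises to a double bond, N5-C1 rises to a double bond, and C3-N5 drops to a single bond. The reactant carries a four-membered ring next to its benzene ring; the product keeps the benzene ring alone. As drawn, from left to right, this step is a four-electron ring opening of a 1-azetine.

What has to be known next? How high does the saddle point stand between these two structures, and is that height one number or several? Which kind of energy is meant, and counted from where?

A height means nothing until its terms are fixed: unless something else is named, an energy here is an electronic energy at ωB97M-V/def2-TZVP on geometries from B3LYP-D3(BJ)/def2-SVP in the gas phase, and a barrier is counted from the reactant at its lowest located minimum. On those terms the calculation finds a 37.4 kcal/mol barrier in electronic energy above the reactant at its lowest located minimum at ωB97M-V/def2-TZVP//B3LYP-D3(BJ)/def2-SVP in the gas phase.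

Is the bare electronic energy the whole account? It leaves out the vibrations of both structures. What does zero-point energy do to the figure? With that term included, the saddle point carries a 35.4 kcal/mol barrier in electronic energy with zero-point energy above the reactant at its lowest located minimum at ωB97M-V/def2-TZVP//B3LYP-D3(BJ)/def2-SVP in the gas phase.

The thermal terms are the next thing to check. The enthalpy of activation is the enthalpy of the transition state minus that of the reactant. For this step the calculation has a 35.5 kcal/mol barrier in enthalpy above the reactant at its lowest located minimum at ωB97M-V/def2-TZVP//B3LYP-D3(BJ)/def2-SVP in the gas phase.

What does free energy make of the same saddle point? The harmonic treatment brings a 35.2 kcal/mol barrier in free energy (harmonic, 1 atm) above the reactant at its lowest located minimum at ωB97M-V/def2-TZVP//B3LYP-D3(BJ)/def2-SVP in the gas phase. Are the low modes a worry? A sceptic asks, and their separate treatment brings a 35.1 kcal/mol barrier in free energy (low modes after Grimme, 1 atm) above the reactant at its lowest located minimum at ωB97M-V/def2-TZVP//B3LYP-D3(BJ)/def2-SVP in the gas phase.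

Does the standard state matter as well? For the harmonic treatment, changing it gives a 35.2 kcal/mol barrier in free energy (harmonic, 1 M) above the reactant at its lowest located minimum at ωB97M-V/def2-TZVP//B3LYP-D3(BJ)/def2-SVP in the gas phase. For the low modes, the same change gives a 35.1 kcal/mol barrier in free energy (low modes after Grimme, 1 M) above the reactant at its lowest located minimum at ωB97M-V/def2-TZVP//B3LYP-D3(BJ)/def2-SVP in the gas phase.

One check remains on these corrections: how large is the shift at the level of the geometries themselves? Going from electronic energy to free energy (harmonic, 1 atm) at B3LYP-D3(BJ)/def2-SVP in the gas phase lowers the barrier, counted from the reactant at its lowest located minimum, by 2.2 kcal/mol.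

From where has all this been counted? Each figure so far starts from the reactant at its lowest located minimum. The minimum at the reactant end of the path is a starting point of its own, and from it the calculation has a 37.3 kcal/mol barrier in electronic energy above the minimum at the reactant end of the path at ωB97M-V/def2-TZVP//B3LYP-D3(BJ)/def2-SVP in the gas phase.

Where does the step lead? The path shows a reaction energy of -8.3 kcal/mol in electronic energy between the minima at the two ends of the path at B3LYP-D3(BJ)/def2-SVP in the gas phase. The step has a reaction energy of -3.2 kcal/mol in electronic energy between the minima at the two ends of the path at ωB97M-V/def2-TZVP//B3LYP-D3(BJ)/def2-SVP in the gas phase.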